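In `COC(=O)[C:5](NC(C)=O)=[CH2:3]`, C5 carries an ester group and an acetamido group, and C3 is the methylene end of the double bond C3-C5. In `C[N:8]=[N+:9]=[N-:2]`, a methyl group sits on N8, and N2 is the free end of the chain of three nitrogens. The step as drawn is `C[N:8]=[N+:9]=[N-:2].COC(=O)[C:5](NC(C)=O)=[CH2:3]>>COC(=O)[C@@:5]1(NC(C)=O)[N:2]=[N:9][N:8](C)[CH2:3]1`. As drawn, from left to right, this step is a 1,3-dipolar cycloaddition of an azide to an alkene. N8-C3 and N2-C5 form, and these two new bonds close a five-membered ring of C3, C5, N2, N9 and N8. In that ring, C3-C5 drops to a single bond, and N8-N9 drops to a single bond.

From the structures one would expect a cost at the saddle point: the azide should bend and the alkene carbons should pyramidalize. The forecaster reasoned that a new quaternary carbon at C5 would add to that cost. It thought that the polarized double bond would narrow the frontier gap and ease the approach. For the overall step, the forecaster reasoned that trading two pi bonds for two sigma bonds and a ring would release energy. It thought that lost conjugation of the alkene with the ester and amide would trim that release, and that the quaternary carbon would trim it as well.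

As a convention for all that comes, the level is ωB97M-V/def2-TZVP//B3LYP-D3(BJ)/def2-SVP in the gas phase and the energies are given in electronic energy, unless something else is named; a barrier is counted from the separated molecules. The calculation finds a barrier in electronic energy above the separated molecules at ωB97M-V/def2-TZVP//B3LYP-D3(BJ)/def2-SVP in the gas phase that comes to 15.0 kcal/mol. The blind forecast of 24.0 kcal/mol for the barrier in electronic energy above the separated molecules at ωB97M-V/def2-TZVP//B3LYP-D3(BJ)/def2-SVP in the gas phase lies 9.0 kcal/mol over the calculated value.

The complex of the two partners offers a second starting point. The count from there yields a barrier in electronic energy above the complex of the two partners at ωB97M-V/def2-TZVP//B3LYP-D3(BJ)/def2-SVP in the gas phase that comes to 20.8 kcal/mol. Counted from the complex of the two partners the barrier in electronic energy at B3LYP-D3(BJ)/def2-SVP in the gas phase is 8.5 kcal/mol higher than counted from the separated molecules. One caution: in a basis of this size each partner borrows the other's basis functions once the two are close, which lowers the complex and the transition state by a few kcal/mol against the separated molecules (basis-set superposition).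

The structures can stay fixed while the method changes. Keeping the structures of the saddle point and of the minima on both sides as B3LYP-D3(BJ)/def2-SVP gave them, the barrier in electronic energy above the separated molecules in the gas phase is 9.0 kcal/mol at B3LYP-D3(BJ)/def2-SVP, 17.0 kcal/mol at M06-2X/def2-TZVP, 12.6 kcal/mol at PBE0-D3(BJ)/def2-TZVP, 17.7 kcal/mol at ωB97X-D/def2-TZVP and 15.0 kcal/mol at ωB97M-V/def2-TZVP. Taken as shifts, going from B3LYP-D3(BJ)/def2-SVP to M06-2X/def2-TZVP//B3LYP-D3(BJ)/def2-SVP, in electronic energy in the gas phase, raises the barrier, counted from the separated molecules, by 8.0 kcal/mol. Likewise, going from B3LYP-D3(BJ)/def2-SVP to PBE0-D3(BJ)/def2-TZVP//B3LYP-D3(BJ)/def2-SVP, in electronic energy in the gas phase, raises the barrier, counted from the separated molecules, by 3.6 kcal/mol. In the same way, going from B3LYP-D3(BJ)/def2-SVP to ωB97X-D/def2-TZVP//B3LYP-D3(BJ)/def2-SVP, in electronic energy in the gas phase, raises the barrier, counted from the separated molecules, by 8.7 kcal/mol.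

Continuum solvent comes last. For acetonitrile, going from the gas phase to a conductor-like polarizable continuum model of acetonitrile at B3LYP-D3(BJ)/def2-SVP, in electronic energy, raises the barrier, counted from the separated molecules, by 2.7 kcal/mol. With the second acetonitrile model, going from the gas phase to the SMD (solvation model based on density) continuum model of acetonitrile at B3LYP-D3(BJ)/def2-SVP, in electronic energy, raises the barrier, counted from the separated molecules, by 1.4 kcal/mol. For toluene, going from the gas phase to a conductor-like polarizable continuum model of toluene at B3LYP-D3(BJ)/def2-SVP, in electronic energy, raises the barrier, counted from the separated molecules, by 1.5 kcal/mol. With the second toluene model, going from the gas phase to the SMD (solvation model based on density) continuum model of toluene at B3LYP-D3(BJ)/def2-SVP, in electronic energy, moves the barrier, counted from the separated molecules, by 0.2 kcal/mol, which counts as about the same.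

The step ends in `COC(=O)[C@]1(NC(C)=O)CN(C)N=N1`. The path closes with a -22.7 kcal/mol reaction energy in electronic energy between the minima at the two ends of the path at ωB97M-V/def2-TZVP//B3LYP-D3(BJ)/def2-SVP in the gas phase. It also shows a -15.5 kcal/mol reaction energy in electronic energy between the minima at the two ends of the path at B3LYP-D3(BJ)/def2-SVP in the gas phase. The step has a -28.5 kcal/mol reaction energy in electronic energy between the separate, relaxed molecules of the two sides at ωB97M-V/def2-TZVP//B3LYP-D3(BJ)/def2-SVP in the gas phase. The blind forecast of -28.0 kcal/mol for the reaction energy in electronic energy between the separate, relaxed molecules of the two sides at ωB97M-V/def2-TZVP//B3LYP-D3(BJ)/def2-SVP in the gas phase lies 0.5 kcal/mol over the calculated value and counts as a hit.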